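`[Pd+:4](<-[P:6](C)(C)C)([CH2:3][CH2:5]c1cc(ccc1N(c1nc(C)cc(n1)C)C)CC)<-[P:1](C)(C)C>>[PdH+:4]<-1(<-[P:1](C)(C)C)(<-[CH2:3]=[CH:5]1c1c(N(C)c2nc(C)cc(C)n2)ccc(CC)c1)<-[P:6](C)(C)C`

You asked where H5 goes in this step, and the answer starts at the far end of the drawing. There a pyrimidine ring carries methyl groups, and the carbon between its ring nitrogens bears an amine nitrogen. That nitrogen holds a methyl group and a benzene ring. Going round the benzene ring, an ethyl group stands opposite the amine nitrogen, and the ring carbon next to the amine-bearing one carries C5. C5 holds H5 and bonds onward to C3, and C3 is bonded to Pd4, where our walk ends.

In kind, the step is a beta-hydride elimination at cationic palladium. Before reading the metal, learn how the picture is written. Arrows mark atoms through which ligands lend electrons to the metal, and arrows from neighbouring carbons stand for one side-on hold. Both energies and geometries rest on a neural network potential, OrbMol v2.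

Now look at what sits on the metal. The ligands on Pd4 at the start include two trimethylphosphine ligands. Which atoms actually move? In the drawing Pd4-H5 forms while C5-H5 breaks; C5 joins Pd4 as part of the bound alkene. The pyrimidine ring, the amine nitrogen, the benzene ring and the ethyl group keep all their bonds throughout the step.

The picture leaves some things open. Does the metal already feel H5 at the start? At the start H5 and C5 are held by Pd4 in an agostic contact that is not drawn. Which atoms face each other across the metal? At the start C3 stands across Pd4 from P1, at the end the former H5 from P6, and no rearranged form was examined. What charge are we dealing with? The complex is a cation with one charge, computed without a counterion.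

Now take the three points in turn, beginning with the travelling hydrogen. C5-H5 is 1.18 Å in the reactant form and 1.67 Å in the transition structure. At the transition state Pd4-H5 is 1.58 Å, in the product form 1.56 Å. What does the metal do with the carbon that loses it? Pd4-C5 is 2.36 Å in the reactant form and 2.28 Å in the transition structure. Does Pd4 keep its hold on C3 meanwhile? In the reactant form Pd4-C3 is 2.03 Å, at the saddle point 2.15 Å, in the product form 2.32 Å. What becomes of the link between the carbons? At the saddle point C3-C5 measures 1.41 Å; it is 1.50 Å in the reactant form and 1.37 Å in the product form. And do the phosphorus atoms stay put? Pd4-P6 is 2.25 Å in the reactant form, 2.34 Å at the saddle point and 2.39 Å in the product form. In the reactant form Pd4-P1 is 2.37 Å, at the transition state 2.30 Å, in the product form 2.25 Å.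

Last come the energies, and first a word on where they come from. OrbMol v2 approximates ωB97M-V/def2-TZVPD, and a small network trained at this level on like steps corrected its electronic energies. The electronic energies include no zero-point energy, and a hydrogen moves in this step. The zero is the starting form, in gas-phase electronic energy. The step costs a climb of 5.0 kcal/mol to the saddle point. A single initial conformer stands behind the barrier. Where does the walk finish on the energy scale? The second minimum sits 2.2 kcal/mol above the first. How far can we trust figures of this size? One barrier of the step, forward or back, is near the error of the method.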